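Let us put on the board what the forecaster could see: the reactant `C=[C:7](N)[O:3]C[CH:2]=O`, the two products `O=[C:2]1C[O:3]1` and `C=[CH:7]N`, and the list of the four bonds that change. No length, no bond order and no energy of the calculation lay before it.

We read the drawing ourselves. In the reactant O3 is bonded to C7 and to a methylene group, and that methylene group is bonded to C2, which carries H2 and a doubly bonded oxygen. C7 also carries an amino group and a terminal methylene group. Between reactant and products, C2-H2 breaks and C7-H2 forms. C7-O3 breaks and C2-O3 forms. The new C2-O3 bond closes a ring of three atoms, made of C2, O3 and the methylene carbon. The reacting atoms C2, H2, C7 and O3 form a ring of four atoms at the saddle point.

Now the reasoning. The forecaster pictured a four-centre exchange of two sigma bonds for two others, and it reasoned that such an exchange would find no helpful orbital overlap. It expected the step to be costly on that ground. The forecaster argued that the substituents on the reacting atoms would give no real help, so the barrier should stay where the bare exchange puts it. The forecaster judged that the small-ring product would lie above the reactant in energy, and it concluded that the transition state should look like the products. From that it expected the bond from C2 to H2 to be much stretched at the saddle point. It likewise expected the closing bond from O3 to C2 to have come near its final length.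

What does the saddle point look like? The calculation gives C7-H2 at 1.25 Å and C2-O3 at 2.43 Å and C2-H2 at 1.48 Å and C7-O3 at 2.02 Å at the transition state. For bond orders we need a convention: the charges are IAO charges and the bond orders are of Wiberg's kind, in the IAO basis, at B3LYP-D3(BJ)/def2-SVP on the data set's geometries. On how far each bond has come: C7-H2 stands at 61% of its change in bond order at the transition state, and C2-H2 stands at 62% of its change in bond order. For the two bonds to oxygen, C7-O3 stands at 66% of its change in bond order, and C2-O3 stands at 12% of its change in bond order. Over the whole set, the four forming and breaking bonds have made 50% of their change in bond order on average.

Now we need energies, and again a convention comes before them: barriers are counted from the reactant as the data set optimised it on its own; unless something else is named they are given in electronic energy, in the gas phase, at B3LYP-D3/TZVP. The energies are the RGD1 data set's own, at B3LYP-D3/TZVP; the set assigned the saddle point to this reaction with a trained classifier and reports no path followed from it at a DFT level; bond orders and charges are ours, at B3LYP-D3(BJ)/def2-SVP on the data set's geometries. For the forward direction the calculation gives a barrier of 69.5 kcal/mol in electronic energy at B3LYP-D3/TZVP in the gas phase (above the reactant as the data set optimised it on its own). Between the two sides it gives a reaction energy of 24.8 kcal/mol in electronic energy at B3LYP-D3/TZVP in the gas phase (between the molecules of the two sides, each as the data set optimised it on its own). For the way back it gives a reverse barrier of 44.7 kcal/mol in electronic energy at B3LYP-D3/TZVP in the gas phase (above the separate products, each as the data set optimised it on its own).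

Then we go through the guesses one by one. On the height: the blind forecast of 66.0 kcal/mol for the barrier in electronic energy at B3LYP-D3/TZVP in the gas phase (above the reactant as the data set optimised it on its own) came out 3.5 kcal/mol too low. On the breaking bond to hydrogen: the blind forecast of 1.40 Å for C2-H2 at the transition state came out 0.08 Å too short, which counts as a hit. On the ring-closing bond: the forecast of 1.75 Å for C2-O3 came out 0.68 Å too short. On the position of the saddle point: the blind forecast that the transition state would be late does not hold: this is a central transition state.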